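Both paths start from the same two molecules. One is the five-membered ring `O=C1CC[N+:1](=[CH2:9])[N-:3]1`, whose positively charged N1 carries the methylene carbon C9 and stands next to the negatively charged N3. N3 is also bonded to the carbonyl carbon of the ring. The other is the terminal alkyne `Clc1cccc([C:8]#[CH:6])c1`, in which C8 bears the chlorophenyl ring and C6 bears a hydrogen. On both paths C9 and N3 each bond to one alkyne carbon, and the ring that closes is drawn with five atoms. Each product consists of two five-membered rings that share a nitrogen-nitrogen bond. C9-N1 drops to a single bond in both, and the alkyne triple bond is drawn as a double bond.

Which alkyne carbon goes to C9, and which goes to N3? That is the fork. On the substituted carbon at nitrogen path, `O=C1CC[N+:1](=[CH2:9])[N-:3]1.Clc1cccc([C:8]#[CH:6])c1>>O=C1CC[N:1]2[CH2:9][CH:6]=[C:8](c3cccc(Cl)c3)[N:3]12`, C9-C6 forms and N3-C8 forms, which leaves the carbon with the chlorophenyl ring bonded to N3. On the substituted carbon at carbon path, `O=C1CC[N+:1](=[CH2:9])[N-:3]1.Clc1cccc([C:8]#[CH:6])c1>>O=C1CC[N:1]2[CH2:9][C:8](c3cccc(Cl)c3)=[CH:6][N:3]12`, C9-C8 forms and N3-C6 forms, which leaves that carbon bonded to the methylene carbon and puts the hydrogen-bearing C6 on N3. Three questions are open: how far the new bonds have come at each transition state, how high each barrier is, and how the two products compare.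

Take the substituted carbon at nitrogen path, and look at the two bonds in the making. The optimised transition state has C9-C6 at 2.11 Å and N3-C8 at 2.53 Å at the transition state of the substituted carbon at nitrogen path. Bond orders are Wiberg bond orders in the IAO basis, at B3LYP-D3(BJ)/def2-SVP. On that measure, C9-C6 stands at 37% of its change in bond order at the transition state of the substituted carbon at nitrogen path, and N3-C8 stands at 16% of its change in bond order.

The same look goes to the substituted carbon at carbon path, where the alkyne carbons have swapped partners. Its transition state has C9-C8 at 2.27 Å and N3-C6 at 2.13 Å at the transition state of the substituted carbon at carbon path. Here C9-C8 stands at 29% of its change in bond order, and N3-C6 stands at 29% of its change in bond order.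

How high is each barrier? What follows is electronic energy at ωB97M-V/def2-TZVP on geometries from B3LYP-D3(BJ)/def2-SVP in the gas phase, with each barrier counted from the separated molecules, wherever nothing else is named. In the calculation, from the substituted carbon at nitrogen path to the substituted carbon at carbon path the barrier in electronic energy above the separated molecules at ωB97M-V/def2-TZVP//B3LYP-D3(BJ)/def2-SVP in the gas phase goes up by 1.2 kcal/mol, from 8.8 kcal/mol to 10.0 kcal/mol. On these two barriers, the substituted carbon at nitrogen path is favoured over the substituted carbon at carbon path, of the paths computed.

What sets the two transition states apart? Where does each stand on its way from the starting molecules to the product? The transition state is early in both paths. Does one new bond run in front of the other, or do the two stand level? At the transition state of the substituted carbon at nitrogen path, N3-C8 is less advanced than C9-C6. On the other path, C9-C8 and N3-C6 are about equally far along at the transition state of the substituted carbon at carbon path.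

How do the two products compare? They are isomers, and they differ in the place of the chlorophenyl ring on the new ring. The reaction energy in electronic energy between the separate, relaxed molecules of the two sides at ωB97M-V/def2-TZVP//B3LYP-D3(BJ)/def2-SVP in the gas phase on the substituted carbon at nitrogen path, -58.2 kcal/mol, is higher than that on the substituted carbon at carbon path, -59.7 kcal/mol.

How do the barriers read at the level of the geometries themselves? The barrier in electronic energy above the separated molecules at B3LYP-D3(BJ)/def2-SVP in the gas phase on the substituted carbon at nitrogen path, 3.0 kcal/mol, is lower than that on the substituted carbon at carbon path, 6.2 kcal/mol.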